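Let us start where the forecaster started. The forecaster thought that neither reacting partner looked strongly activated. Now take the same drawing in front of you: `F[C:2](CCC/[CH:5]=[CH:7]/[CH:3]=[CH2:8])=[CH2:6]>>F[C@@:2]12CCC[C@@H:5]1[CH:7]=[CH:3][CH2:8][CH2:6]2`. The step drawn here, read from left to right, is an intramolecular Diels-Alder reaction.

What can you read off it before anybody computes anything? On the left you have one open chain. C5, C7, C3 and C8 make up the four-carbon diene, with double bonds at C5-C7 and C3-C8. C2 and C6 make up the dienophile, a terminal double bond with fluorine on C2. Three methylene carbons link C2 to C5. Which bonds are new? C8-C6 forms and C5-C2 forms. C3-C7 rises to a double bond, while C8-C3, C7-C5 and C6-C2 each drop to a single bond. The product has a five-membered ring fused to a six-membered ring.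

What barrier would you guess from that drawing alone? The forecaster expected the barrier of a closed-shell cycloaddition between unactivated partners. It reasoned that the tether would bring the barrier down by preorganizing the partners. It also reasoned that the cis fusion and a quaternary C2 carrying fluorine would push the barrier back up.

And the forming bonds? The forecaster judged C2 the harder end to bond, with fluorine and the tether on it. It reasoned that C5-C2 should be the longer of the two at the transition state. It also thought the short tether would keep the two lengths from drifting far apart.

Where on the path should the saddle point lie? The forecaster reasoned that both forming distances would be long compared with product single bonds. It concluded that the transition state would be central.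

Time to leave the drawing. For everything that comes, here the level is ωB97M-V/def2-TZVP//B3LYP-D3(BJ)/def2-SVP in the gas phase, energies are told in electronic energy with zero-point energy and a barrier is measured from the minimum at the reactant end of the path, save where something else is named.

How high is the climb? The calculation gives a 26.3 kcal/mol barrier above the minimum at the reactant end of the path, in electronic energy with zero-point energy at ωB97M-V/def2-TZVP//B3LYP-D3(BJ)/def2-SVP in the gas phase. The blind forecast of 27.0 kcal/mol for the barrier in electronic energy with zero-point energy above the minimum at the reactant end of the path at ωB97M-V/def2-TZVP//B3LYP-D3(BJ)/def2-SVP in the gas phase turned out 0.7 kcal/mol too high, which counts as a hit. The step as a whole carries a reaction energy that comes to -40.6 kcal/mol between the minima at the two ends of the path, in electronic energy with zero-point energy at ωB97M-V/def2-TZVP//B3LYP-D3(BJ)/def2-SVP in the gas phase.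

Now look at the saddle point itself. The optimised structure has C8-C6 measuring 2.23 Å at the transition state. The forecast of 2.20 Å for C8-C6 turned out 0.03 Å too short, which counts as a hit. Turn to the other forming bond, and you find C5-C2 measuring 2.29 Å. The forecast of 2.32 Å for C5-C2 turned out 0.03 Å too long, which counts as a hit. Side by side, C5-C2 at the transition state, 2.29 Å, is longer than C8-C6, 2.23 Å. For scale, the path ends with C8-C6 measuring 1.53 Å at the product end of the path and C5-C2 measuring 1.54 Å.

What motion carries the molecule across? The saddle point has a single imaginary frequency of 522i cm-1. C8-C6 makes up 57% of the stretching of the two forming bonds in the imaginary mode, and C5-C2 makes up 43% of the stretching of the two forming bonds in the imaginary mode. The path runs in one stage.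

How far have the bonds come by then? You need one convention for that question: the charges are IAO charges and the bond orders are of Wiberg's kind, in the IAO basis, at B3LYP-D3(BJ)/def2-SVP. The two forming bonds show a C8-C6 bond order of 0.38 at the transition state and a C5-C2 bond order of 0.30. Along the diene you read a C3-C7 bond order of 1.36, a C8-C3 bond order of 1.51 and a C7-C5 bond order of 1.52. The fluorinated double bond stands at a C6-C2 bond order of 1.50. Put as progress, C8-C6 stands at 38% of its change in bond order, and C5-C2 stands at 30% of its change in bond order. On average the two forming bonds stand at 34% of their change in bond order.

So where on the path does the saddle point lie? The blind forecast that the transition state would be central does not hold: the transition state is early.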